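Let us put the drawing on the board: `CC[C:9](=[O:5])/[CH:1]=[C:4](/C)[O:3][C:6](=O)c1ccc(Br)cc1>>CC/[C:9]([O:5][C:6](=O)c1ccc(Br)cc1)=[CH:1]/[C:4](C)=[O:3]`. The forecaster thought of an aroyl group on the move, one that would leave the enol oxygen O3 for the ketone oxygen O5 of the same chain. The step drawn here, read from left to right, is a 1,5-shift of an acyl group between the two oxygens of an enol ester of a 1,3-dicarbonyl compound.

We read the drawing slowly, atom by atom. On the left, C4 bears a methyl group and O3, and O3 carries C6, the carbonyl carbon of the bromobenzoyl group. C1 links C4 to C9, and C9 bears an ethyl group and the carbonyl oxygen O5. On the right, C6 stands on O5, C9 with its ethyl group is the enol carbon, and C4 with its methyl group is the ketone carbon. O5-C6 forms and O3-C6 breaks. C9-C1 rises to a double bond and C4-O3 rises to a double bond, while O5-C9 drops to a single bond and C1-C4 drops to a single bond.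

Now let us follow the reasoning from there. To the forecaster the atoms O3, C4, C1, C9, O5 and C6 formed one cyclic array, and it pictured a single concerted shift across them. The forecaster reasoned that C6 would be partly bonded to both oxygens at the transition state. The forecaster argued that the two sides differed only by an alkyl swap, so the step should be close to thermoneutral. The transition state should then be central. The forecaster assumed that a forming bond would stay the more stretched while O5 still had double-bond character to lose. O5-C6 should therefore be slightly longer than O3-C6, with C6 nearly equidistant from the two oxygens. The forecaster judged that good orbital overlap in a well-aligned cyclic shift would help the climb. It reasoned that the bromoaryl ester would lower the cost of pyramidalizing C6.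

Let us turn to the calculation and start with the saddle point itself. The optimised structure has a single imaginary frequency of 372i cm-1. What of the bond that closes on O5? We write on the board O5-C6 at 1.38 Å at the product end of the path, and beside it O5-C6 at 1.71 Å at the transition state. The forecast of 1.99 Å for O5-C6 is 0.28 Å longer than the calculated value. Now the bond that opens at O3, where we write O3-C6 at 1.38 Å at the reactant end of the path, and then O3-C6 at 1.71 Å at the transition state. The forecast of 1.92 Å for O3-C6 is 0.21 Å longer than the calculated value. Set side by side, O5-C6 at the transition state, 1.71 Å, and O3-C6, 1.71 Å, are about the same.

Next we turn to the bonds themselves: bond orders are Wiberg bond orders in the IAO basis and charges are IAO charges, at B3LYP-D3(BJ)/def2-SVP. At the transition state, the two bonds to C6 stand as O5-C6 with a bond order of 0.50 at the transition state and O3-C6 with a bond order of 0.50. Along the carbon chain the same structure holds C9-C1 with a bond order of 1.36 and C1-C4 with a bond order of 1.36. The two carbon-oxygen bonds of the chain appear as C4-O3 with a bond order of 1.39 and O5-C9 with a bond order of 1.38.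

We ask the same of the atoms that trade the acyl group. For O5 we have -0.43 e on O5 at the reactant end of the path, and then -0.38 e on O5 at the transition state. For O3 we have -0.33 e on O3 at the reactant end of the path, and then -0.38 e on O3 at the transition state. For C6 we have 0.52 e on C6 at the reactant end of the path, and then 0.53 e on C6 at the transition state.

How far have the two bonds to C6 come? O5-C6 has made 50% of its change in bond order, and O3-C6 has made 50% of its change in bond order. The two forming and breaking bonds have made 50% of their change in bond order on average. The blind forecast that the transition state would be central holds: the saddle point is central. O5-C6 and O3-C6 are about equally far along at the transition state. The motion across the saddle point tells its own part: of the stretching of the two forming and breaking bonds in the imaginary mode, O5-C6 makes up 50%, and of the stretching of the two forming and breaking bonds in the imaginary mode, O3-C6 makes up 50%. Turning from the single structure to the path, along the path the bonds change in one stage. For the two bonds to C6, along the path O5-C6 and O3-C6 change together.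

That leaves the energies, and we should say what we count. Unless something else is named, an energy here is an electronic energy at ωB97X-D/def2-TZVP on geometries from B3LYP-D3(BJ)/def2-SVP in the gas phase, and a barrier is counted from the minimum at the reactant end of the path. Comparing the two structures on the board, we have a 0.3 kcal/mol reaction energy in electronic energy between the minima at the two ends of the path at ωB97X-D/def2-TZVP//B3LYP-D3(BJ)/def2-SVP in the gas phase. For the climb itself, the calculation gives a barrier in electronic energy above the minimum at the reactant end of the path at ωB97X-D/def2-TZVP//B3LYP-D3(BJ)/def2-SVP in the gas phase that comes to 16.9 kcal/mol. The blind forecast of 28.0 kcal/mol for the barrier in electronic energy above the minimum at the reactant end of the path at ωB97X-D/def2-TZVP//B3LYP-D3(BJ)/def2-SVP in the gas phase lies 11.1 kcal/mol over the calculated value.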